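I start with the drawing of `N#CC[C:6]1=[CH:8][CH2:9][O:7][C:4](=O)[CH2:5]1`. A cyanomethyl group sits on C6. C6 is double-bonded to C8. C9 is a methylene joined to the ring oxygen O7. C4 carries the carbonyl oxygen and stands between O7 and the methylene C5. The ring has six atoms.

Now the bonds. C5-C4 breaks, and C9-O7 breaks. C5-C6 rises to a double bond. C8-C9 rises to a double bond. O7-C4 rises to a double bond. C6-C8 drops to a single bond. Carbon dioxide leaves, and `C=CC(=C)CC#N` remains.

What would one expect from this? The forecaster pictured a pericyclic fragmentation with six electrons moving around the ring. The forecaster reasoned that two sigma bonds must break in concert. From that it guessed a figure for the barrier. The forecaster reasoned that a carbon-oxygen pi bond and a new carbon-carbon pi bond form at the expense of two sigma bonds. It expected the reaction to run downhill in electronic energy.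

I need a number now. Unless something else is named, an energy here is an electronic energy at ωB97M-V/def2-TZVP on geometries from B3LYP-D3(BJ)/def2-SVP in the gas phase, and a barrier is counted from the reactant at its lowest located minimum. The calculation gives a barrier of 45.7 kcal/mol in electronic energy above the reactant at its lowest located minimum at ωB97M-V/def2-TZVP//B3LYP-D3(BJ)/def2-SVP in the gas phase. On the climb, the blind forecast of 43.0 kcal/mol for the barrier in electronic energy above the reactant at its lowest located minimum at ωB97M-V/def2-TZVP//B3LYP-D3(BJ)/def2-SVP in the gas phase came out 2.7 kcal/mol too low.

I go on to the other kinds of energy, one at a time. First I have a barrier of 43.2 kcal/mol in electronic energy with zero-point energy above the reactant at its lowest located minimum at ωB97M-V/def2-TZVP//B3LYP-D3(BJ)/def2-SVP in the gas phase. Enthalpy comes next, and I write down a barrier of 43.2 kcal/mol in enthalpy above the reactant at its lowest located minimum at ωB97M-V/def2-TZVP//B3LYP-D3(BJ)/def2-SVP in the gas phase. Then free energy: I note a barrier of 43.9 kcal/mol in free energy (harmonic, 1 atm) above the reactant at its lowest located minimum at ωB97M-V/def2-TZVP//B3LYP-D3(BJ)/def2-SVP in the gas phase.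

Now the soft vibrations. The treatment after Grimme gives each vibration an entropy between that of a harmonic oscillator and that of a free rotor, closer to the rotor the softer the vibration, and it keeps zero-point energy and enthalpy harmonic. With it I have a barrier of 43.5 kcal/mol in free energy (low modes after Grimme, 1 atm) above the reactant at its lowest located minimum at ωB97M-V/def2-TZVP//B3LYP-D3(BJ)/def2-SVP in the gas phase.

The standard state changes next. The harmonic treatment gives a barrier of 43.9 kcal/mol in free energy (harmonic, 1 M) above the reactant at its lowest located minimum at ωB97M-V/def2-TZVP//B3LYP-D3(BJ)/def2-SVP in the gas phase. The Grimme treatment gives a barrier of 43.5 kcal/mol in free energy (low modes after Grimme, 1 M) above the reactant at its lowest located minimum at ωB97M-V/def2-TZVP//B3LYP-D3(BJ)/def2-SVP in the gas phase.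

Where does the count start? I try one more zero. That gives me a barrier of 45.7 kcal/mol in electronic energy above the minimum at the reactant end of the path at ωB97M-V/def2-TZVP//B3LYP-D3(BJ)/def2-SVP in the gas phase.

One question remains: the two sides of the reaction. Here the calculation reaches a 1.3 kcal/mol reaction energy in electronic energy between the separate, relaxed molecules of the two sides at ωB97M-V/def2-TZVP//B3LYP-D3(BJ)/def2-SVP in the gas phase. The blind forecast of -8.0 kcal/mol for the reaction energy in electronic energy between the separate, relaxed molecules of the two sides at ωB97M-V/def2-TZVP//B3LYP-D3(BJ)/def2-SVP in the gas phase came out 9.3 kcal/mol too low.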